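`CCO[C@@H:3]1[CH:9]=[N:5][CH2:6]1>>CCO/[CH:3]=[CH:9]/[N:5]=[CH2:6]`

`CC(C)[C@H:3]1[CH:9]=[N:5][CH2:6]1>>CC(C)/[CH:3]=[CH:9]/[N:5]=[CH2:6]`

Taken from left to right as drawn, the one reaction is a four-electron ring opening of a 1-azetine and so is the other.

The single change between the two: the ethoxy member carries an ethoxy group on C3, and the isopropyl member carries an isopropyl group there. Each left-hand side is a four-membered ring of C3, C9, N5 and C6, with the double bond between C9 and N5. Each right-hand side is an open chain running C3, C9, N5, C6, with C6 as a methylene end. The bond changes are the same for both members. C3-C6 breaks, which opens the ring. C3-C9 rises to a double bond. N5-C6 rises to a double bond. C9-N5 drops to a single bond. The changed group sits directly on an atom whose bonds change, on both sides: on the left on the ring carbon C3, an end of the bond that breaks, and on the right on C3 as an end of the new double bond to C9. In the ethoxy member the group's oxygen is the atom bonded to C3; in the isopropyl member it is the group's central carbon.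

A reaction energy is, for both members, the difference between the reactant and the product, each at its lowest located minimum, left-hand side subtracted from right-hand side; what is compared throughout is the electronic reaction energy at B3LYP-D3(BJ)/def2-SVP; the structures of reactants and products were optimised once, in the gas phase, and both media use them; reaction energies are ranked with their signs, the more negative being the lower, and not ranked at 1.0 kcal/mol or less apart.

In the gas phase the reaction energy of the ethoxy member is -15.5 kcal/mol and that of the isopropyl member -9.3 kcal/mol: a difference of 6.2 kcal/mol, and the ethoxy member lies lower.

Taken in a conductor-like polarizable continuum model of toluene, the reaction energy is -15.1 kcal/mol in the ethoxy member's case and -8.7 kcal/mol in the isopropyl member's; the ethoxy member's reaction energy is the lower of the two, by 6.4 kcal/mol.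

Run the isopropyl member's reaction forwards and the ethoxy member's backwards, on paper: the energy of that exchange is the isopropyl member's reaction energy less the ethoxy member's.

On going from the gas phase to the conductor-like model of toluene the reaction energy of the ethoxy member shifts by +0.4 kcal/mol, the one of the isopropyl member by +0.6 kcal/mol; the difference reads +6.2 kcal/mol in the gas phase and +6.4 kcal/mol in the conductor-like model of toluene and so changes by 0.2 kcal/mol.

From 264 reactions of this class 313 pairs were formed and counted: a reaction energy shifts by 0.5 kcal/mol in the median, a difference by 0.2 kcal/mol (sizes only); eight in ten differences change by 0.5 kcal/mol at most; of 232 pairs with a lower member in the gas phase, that member is still the lower in the conductor-like model of toluene in 225, the other one in none, and the call is too close in 7; that count includes this pair.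

Looking ahead to the next pair of this class, carry the difference in the gas phase over unchanged; eight times out of ten the difference in the conductor-like model of toluene lies within 0.5 kcal/mol of that; in 225 of the 232 ranked pairs the lower member stays the same; for a single reaction energy the median shift is 0.5 kcal/mol, two times the difference's 0.2 kcal/mol or more; the 0.5 kcal/mol reflects how the differences scatter, not how accurate the continuum model is.

This pair's own difference changes by 0.2 kcal/mol between the two settings, within the rule's 0.5 kcal/mol; the ranking is the same both times: the ethoxy member lies lower in the gas phase and in the conductor-like model of toluene.

How often such an estimate holds was counted on some computed cases of the class; for further cases it may hold less often.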